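How high is the barrier of the step `C[C:12]1=[CH:7][CH:8]=[C:11](c2ccoc2)[CH2:9][CH2:5]1.[CH2:1]=[CH2:2]>>C[c:12]1[cH:7][cH:8][c:11](-c2ccoc2)[cH:9][cH:5]1.[CH3:1][CH3:2]`, and what correction and margin belong to it?

The step drawn here, read from left to right, is a transfer of two hydrogens from a dihydroarene to an alkene, drawn as one step.

A methyl group sits on C12 and a furan ring sits on C11, and these two ring carbons stand next to the reacting atoms: C5 is bonded to C12, and C9 is bonded to C11. C5 and C9 are neighbouring methylene carbons in the six-membered ring of `C[C:12]1=[CH:7][CH:8]=[C:11](c2ccoc2)[CH2:9][CH2:5]1`, and the same ring holds the double bonds C12-C7 and C8-C11, joined through C7-C8. The other molecule, `[CH2:1]=[CH2:2]`, is ethene: C1 and C2 share a double bond, and each bears two hydrogens and no other group. H9-C9 breaks and H9-C1 forms; C5-H5 breaks and H5-C2 forms. C1-C2 drops to a single bond, while C9-C5, C9-C11, C5-C12 and C7-C8 gain double-bond character. The product `C[c:12]1[cH:7][cH:8][c:11](-c2ccoc2)[cH:9][cH:5]1` has a new benzene ring, in which C5 and C9 each bear one hydrogen, and `[CH3:1][CH3:2]` is ethane, with three hydrogens on each of C1 and C2.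

B3LYP-D3(BJ)/def2-SVP, gas phase, for energies, geometries and harmonic frequencies alike; in this class two molecules meet at the saddle point, and both barriers count from the separated molecules. The energy that vibrations keep at absolute zero, the zero-point energy, differs between starting point and saddle point: that difference is added to the electronic barrier. In electronic energy the barrier is 24.0 kcal/mol, with zero-point energy 21.5 kcal/mol: this step's correction comes to -2.5 kcal/mol. 50 steps counted for the class: a median correction of -3.1 kcal/mol, four in five between -3.6 kcal/mol and -2.4 kcal/mol; this step's correction lies inside that range. Expect a further step's barrier with zero-point energy to be its electronic barrier less 3.1 kcal/mol, with a margin of 0.7 kcal/mol, as in at least four of five counted steps of the class. 24.0 kcal/mol less 3.1 kcal/mol leaves 20.9 kcal/mol; computed: 21.5 kcal/mol; the gap, 0.6 kcal/mol, lies inside the margin. B3LYP-D3(BJ)/def2-SVP puts this step's electronic barrier too low: on the same geometries ωB97M-V/def2-TZVP gives 34.5 kcal/mol.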